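`CS[C:2](=[S:7])[O:3][C@H:8](C#N)[CH3:9]`

A: Begin with the ring in which the bonds change. At the saddle point the reacting atoms form a ring of six: C2, O3, C8, C9, H9 and S7.

B: Show me the starting molecule and the atoms in it.

A: It is `CS[C:2](=[S:7])[O:3][C@H:8](C#N)[CH3:9]`. C2 carries the doubly bonded sulfur S7, a methylthio group and the oxygen O3. O3 is bonded to C8, which bears the cyano group and the methyl carbon C9. H9 is one of the hydrogens on C9.

B: And the whole step?

A: `CS[C:2](=[S:7])[O:3][C@H:8](C#N)[CH3:9]>>CS[C:2]([SH:7])=[O:3].N#C[CH:8]=[CH2:9]`. H9-S7 forms. H9-C9 breaks. C8-O3 breaks. C9-C8 rises to a double bond, and O3-C2 rises to a double bond. C2-S7 drops to a single bond.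

B: So one molecule becomes two, `CSC(=O)S` and `C=CC#N`. Before any energy, what is the convention?

A: For everything we quote, the level is B3LYP-D3(BJ)/def2-SVP in the gas phase and the energies are given in electronic energy, unless something else is named; a barrier is counted from the reactant at its lowest located minimum.

B: Where do the geometries come from?

A: The saddle point and the minima on both sides were optimised at B3LYP-D3(BJ)/def2-SVP, and every other level is a single point on those structures.

B: Then how high is the climb at the geometry's own level, and where do the products end up?

A: The calculation gives a barrier of 35.1 kcal/mol in electronic energy above the reactant at its lowest located minimum at B3LYP-D3(BJ)/def2-SVP in the gas phase. For the two fragments it gives a reaction energy of 9.9 kcal/mol in electronic energy between the separate, relaxed molecules of the two sides at B3LYP-D3(BJ)/def2-SVP in the gas phase.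

B: What does the dispersion term do to that climb?

A: By the calculation, at B3LYP-D3(BJ)/def2-SVP, in electronic energy, the D3(BJ) dispersion term lowers the barrier, counted from the reactant at its lowest located minimum, by 1.5 kcal/mol.

B: Keep that functional, leave the dispersion term out. What comes then?

A: The calculation gives a barrier of 36.6 kcal/mol in electronic energy above the reactant at its lowest located minimum at B3LYP/def2-SVP//B3LYP-D3(BJ)/def2-SVP in the gas phase, and for the products a reaction energy of 4.9 kcal/mol in electronic energy between the separate, relaxed molecules of the two sides at B3LYP/def2-SVP//B3LYP-D3(BJ)/def2-SVP in the gas phase.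

B: And with the other basis set of that functional?

A: There the calculation gives a barrier of 36.9 kcal/mol in electronic energy above the reactant at its lowest located minimum at B3LYP/6-31G(d)//B3LYP-D3(BJ)/def2-SVP in the gas phase. Against the geometry's own level, going from B3LYP-D3(BJ)/def2-SVP to B3LYP/6-31G(d)//B3LYP-D3(BJ)/def2-SVP, in electronic energy in the gas phase, raises the barrier, counted from the reactant at its lowest located minimum, by 1.7 kcal/mol. The products come out at a reaction energy of 7.7 kcal/mol in electronic energy between the separate, relaxed molecules of the two sides at B3LYP/6-31G(d)//B3LYP-D3(BJ)/def2-SVP in the gas phase.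

B: Now the second functional. How much does the number move?

A: With the split-valence basis the calculation gives a barrier of 45.7 kcal/mol in electronic energy above the reactant at its lowest located minimum at M06-2X/def2-SVP//B3LYP-D3(BJ)/def2-SVP in the gas phase. As computed, going from B3LYP-D3(BJ)/def2-SVP to M06-2X/def2-SVP//B3LYP-D3(BJ)/def2-SVP, in electronic energy in the gas phase, raises the barrier, counted from the reactant at its lowest located minimum, by 10.6 kcal/mol. The fragments come out at a reaction energy of 13.1 kcal/mol in electronic energy between the separate, relaxed molecules of the two sides at M06-2X/def2-SVP//B3LYP-D3(BJ)/def2-SVP in the gas phase.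

B: And with the triple-zeta basis?

A: The calculation gives a barrier of 45.1 kcal/mol in electronic energy above the reactant at its lowest located minimum at M06-2X/def2-TZVP//B3LYP-D3(BJ)/def2-SVP in the gas phase, with a reaction energy of 9.7 kcal/mol in electronic energy between the separate, relaxed molecules of the two sides at M06-2X/def2-TZVP//B3LYP-D3(BJ)/def2-SVP in the gas phase. As for the shift, going from B3LYP-D3(BJ)/def2-SVP to M06-2X/def2-TZVP//B3LYP-D3(BJ)/def2-SVP, in electronic energy in the gas phase, raises the barrier, counted from the reactant at its lowest located minimum, by 10.0 kcal/mol.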